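Every bond stays in place across this step, and the start and the end carry the same atoms in the same order. We put the molecule on the board: `[CH2:2]1[CH2:5][N:9]([C:4]([O:8]c2cc(ccc2)-c2cc(=O)c3c(OC)c(c(OC)cc3o2)OC)=O)[CH2:3][CH2:7][N:1]1[CH3:6]`. Our eye goes to the ring C3-C7-N1-C2-C5-N9, completed by the bond N9-C3. The motion is a piperazine ring leaving its chair. Each ring carbon is a methylene; C3 and C5 flank N9, C7 and C2 flank N1, and the ring nitrogens face each other across the ring. N1 carries the methyl group C6. N9 carries the carbonyl carbon C4, whose O8 leads out to a benzene ring, and that ring bears a fused oxygen-containing ring system with its methoxy groups. A neural network potential named OrbMol v2 produced both energies and geometries. The drawing leaves us with questions. Which way does C6 point? What shape does the ring reach at the end of the step? How far does it pucker on the way? Does N9 keep its bonds in a plane while the ring folds, and does the carbamate stay aligned about C4-N9? How high is the climb, and where does the energy land?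

In the chair, C6 on N1 is axial. A chair lies at the start and a boat-like form at the end. The ring's puckering amplitude moves from 0.53 Å through 0.58 Å at the saddle to 0.71 Å. The potential aims to copy ωB97M-V/def2-TZVPD. The angle sum at N9 moves from about 360° through 360° at the transition state to about 360°. The twist about C4-N9 (zero when flat) measures about 0° at the transition state. Barriers start from the starting minimum, as gas-phase electronic energy. The ring pays a 5.9 kcal/mol barrier to reach the saddle point. The barrier comes from a single initial conformer. The second minimum sits 3.9 kcal/mol above the first. The boat-like form then faces a barrier of 2.0 kcal/mol for the way back. A chair with an axial group need not be the lower of the ring's two chairs. The other chair lies beyond this step and was not calculated.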